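Student: How high is the barrier of this step, and what exactly is it counted from?

Tutor: Start with the drawing, `C/[N:9]=[N+:1](\C)[N-:8]C(=O)C(F)(F)F.CC[C:5]#[CH:2]>>CC[C:5]1=[CH:2][N:9](C)[N:1](C)[N:8]1C(=O)C(F)(F)F`. On the chain of three nitrogens, N9 and N1 each carry a methyl group, and N8 carries the trifluoroacetyl group. On the alkyne, C5 carries an ethyl group and C2 carries a hydrogen. The new bonds are N9-C2 and N8-C5, N9-N1 drops to a single bond, and C2-C5 drops from a triple to a double bond. The drawn product has a five-membered ring. As drawn, from left to right, this step is a 1,3-dipolar cycloaddition of an azimine to an alkyne.

The forecaster reasoned that the trifluoroacetyl group would drain electron density from the nucleophilic end of the dipole and slow the addition. It thought the ethyl group would raise the orbitals of the alkyne only mildly. It argued that the azimine should still be intrinsically reactive, with a bent and easily distorted nitrogen chain. The forecaster judged that this reactivity would offset the slowing.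

The forecaster reasoned that the alkyne pi bond would be a good one to spend and that the dipole would give up a costly charge separation. It expected two weak nitrogen-nitrogen single bonds with repelling lone pairs to offset this. It also expected no special stabilisation of the new ring. The forecaster concluded that the step should be exothermic with those costs set against it.

Now for the calculation. Barriers are counted from the separated molecules; unless something else is named they are given in electronic energy, in the gas phase, at ωB97M-V/def2-TZVP//B3LYP-D3(BJ)/def2-SVP. On that count the step has a 12.1 kcal/mol barrier in electronic energy above the separated molecules at ωB97M-V/def2-TZVP//B3LYP-D3(BJ)/def2-SVP in the gas phase. The blind forecast of 18.0 kcal/mol for the barrier in electronic energy above the separated molecules at ωB97M-V/def2-TZVP//B3LYP-D3(BJ)/def2-SVP in the gas phase was 5.9 kcal/mol too high.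

The separated molecules are one possible zero. With a second zero the calculation finds a 17.3 kcal/mol barrier in electronic energy above the complex of the two partners at ωB97M-V/def2-TZVP//B3LYP-D3(BJ)/def2-SVP in the gas phase.

To see the distance between the two zeros, turn to the level on which the geometries were optimised. Counted from the complex of the two partners the barrier in electronic energy at B3LYP-D3(BJ)/def2-SVP in the gas phase is 7.7 kcal/mol higher than counted from the separated molecules. Keep basis-set superposition in mind: with a double-zeta basis, partners that sit close use each other's basis functions, so the complex and the saddle point both come out a few kcal/mol too low relative to the separated molecules.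

Now keep those geometries and change the level. On the geometries optimised at B3LYP-D3(BJ)/def2-SVP, the saddle point's and those of the minima on both sides, the barrier in electronic energy above the separated molecules in the gas phase comes to 5.4 kcal/mol at B3LYP-D3(BJ)/def2-SVP, 13.1 kcal/mol at B3LYP/6-31G(d), 4.6 kcal/mol at PBE0-D3(BJ)/def2-SVP, 12.2 kcal/mol at ωB97X-D/6-311+G(d,p) and 12.1 kcal/mol at ωB97M-V/def2-TZVP.

The shifts against the geometry's own level come next. Going from B3LYP-D3(BJ)/def2-SVP to PBE0-D3(BJ)/def2-SVP//B3LYP-D3(BJ)/def2-SVP, in electronic energy in the gas phase, moves the barrier, counted from the separated molecules, by 0.8 kcal/mol, which counts as about the same. Going from B3LYP-D3(BJ)/def2-SVP to B3LYP/6-31G(d)//B3LYP-D3(BJ)/def2-SVP, in electronic energy in the gas phase, raises the barrier, counted from the separated molecules, by 7.8 kcal/mol. Next, going from B3LYP-D3(BJ)/def2-SVP to ωB97X-D/6-311+G(d,p)//B3LYP-D3(BJ)/def2-SVP, in electronic energy in the gas phase, raises the barrier, counted from the separated molecules, by 6.9 kcal/mol.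

The continuum models come last, with two solvents and two models for each. For the one solvent, going from the gas phase to a conductor-like polarizable continuum model of acetonitrile at B3LYP-D3(BJ)/def2-SVP, in electronic energy, raises the barrier, counted from the separated molecules, by 5.7 kcal/mol, and going from the gas phase to the SMD (solvation model based on density) continuum model of acetonitrile at B3LYP-D3(BJ)/def2-SVP, in electronic energy, raises the barrier, counted from the separated molecules, by 4.8 kcal/mol. For the other, going from the gas phase to a conductor-like polarizable continuum model of toluene at B3LYP-D3(BJ)/def2-SVP, in electronic energy, raises the barrier, counted from the separated molecules, by 3.2 kcal/mol, and going from the gas phase to the SMD (solvation model based on density) continuum model of toluene at B3LYP-D3(BJ)/def2-SVP, in electronic energy, raises the barrier, counted from the separated molecules, by 1.5 kcal/mol.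

Where does the step lead? The step has a -62.7 kcal/mol reaction energy in electronic energy between the separate, relaxed molecules of the two sides at ωB97M-V/def2-TZVP//B3LYP-D3(BJ)/def2-SVP in the gas phase. The path has a -50.3 kcal/mol reaction energy in electronic energy between the minima at the two ends of the path at ωB97M-V/def2-TZVP//B3LYP-D3(BJ)/def2-SVP in the gas phase. The path also shows a -51.3 kcal/mol reaction energy in electronic energy between the minima at the two ends of the path at B3LYP-D3(BJ)/def2-SVP in the gas phase. The blind forecast of -42.0 kcal/mol for the reaction energy in electronic energy between the separate, relaxed molecules of the two sides at ωB97M-V/def2-TZVP//B3LYP-D3(BJ)/def2-SVP in the gas phase was 20.7 kcal/mol too high.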